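The bonds to sort out in `C[Si](C)(C)C[C@:9]1(C)[CH:2]=[CH:7][CH2:1]1>>C[Si](C)(C)C/[C:9](C)=[CH:2]/[CH:7]=[CH2:1]` are C9-C1, C9-C2, C7-C1 and C2-C7.

As drawn, from left to right, this step is an electrocyclic ring opening of a cyclobutene.

Bond by bond, the ledger is short. C9-C1 breaks. C9-C2 rises to a double bond. C7-C1 rises to a double bond. C2-C7 drops to a single bond. That makes one bond broken, while the other three change between atoms that stay joined from one end of the step to the other. No hydrogen moves and nothing comes in from outside, so the product is an isomer of the starting material.

Now for what is on the skeleton. The starting material is one molecule with a four-membered ring. Going round that ring, the atoms run C9, C2, C7, C1 and back to C9. C2 and C7 are the two alkene carbons, and each carries one hydrogen. C1 is a ring methylene with two hydrogens and no other group. C9 is the substituted corner: it has no hydrogen, and it carries a methyl group and a trimethylsilylmethyl group. The silicon stands off the ring, with one methylene carbon between it and C9. With those two groups and the two ring bonds, C9 has four different neighbours and is a stereocentre in the starting material.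

The product is an open chain of four carbons, C9, C2, C7 and C1, with double bonds at C9-C2 and C7-C1 and a single bond between them. C1 ends up as a terminal methylene, and C2 and C7 still carry one hydrogen each. C9 is now an alkene carbon and no longer a stereocentre. As drawn, the methyl group lies on the same side of the C9-C2 double bond as C7, and the trimethylsilylmethyl group lies on the opposite side. Both groups stay on C9 from start to finish, so the two ends of the broken bond are different as drawn: C9 bears the two groups, and C1 bears hydrogens alone.

Energies are electronic, at B3LYP-D3(BJ)/def2-SVP in the gas phase, counted from the minimum at the reactant end of the path; how far a bond has come means the share made of its change in Wiberg bond order between the path's two ends.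

The barrier comes to 32.6 kcal/mol, the reaction energy to -12.9 kcal/mol.

The saddle point has C9-C1 at 2.19 Å (bond order 0.57).

There the breaking bond has come 45% of its way; in its class, 210 steps computed alike, the median is 45% and eight of ten lie between 41% and 49%: this step lies inside that span.

Halved at the median of their reaction energies, -9.5 kcal/mol, these steps show a median of 46% at the saddle points of the more downhill half and of 43% in the other half: 3 points apart, the more downhill half the further along, but step by step no tie bears it out (a correlation of +0.08 between reaction energy and progress): in this class the two halves do not part clearly; this step is of the more downhill half.

Three classes computed alike, in the order of their median reaction energies, each with that median and with the median of how far the bonds have come at its saddle points: 65 steps of the kind a loss of carbon dioxide from a dioxazolone to an isocyanate (the Lossen type): -46.0 kcal/mol, 45%; 97 steps of the kind a transfer of two hydrogens from an amine borane to a carbonyl group: -15.3 kcal/mol, 38%; this step's own class, 210 steps: -9.5 kcal/mol, 45%.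

Eight of ten or more of the steps of this step's class keep within 4 points of its median; allow for as much on a next step of the class.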